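Start with the groups on and next to the reacting atoms, and read them off this drawing: `C[C:8]1=[C:4](c2ccc(Br)cc2)[CH2:5][S:7](=O)(=O)[CH2:9]1>>C[C:8]([C:4](c1ccc(Br)cc1)=[CH2:5])=[CH2:9].O=[S:7]=O`. The step drawn here, read from left to right, is a cheletropic loss of sulfur dioxide from a 3-sulfolene to a diene.

What do you have on the left? One molecule, a five-membered ring with a sulfur atom in it. S7 carries two oxygens, each by a double bond, and its two ring neighbours are C5 and C9. Both of those are methylene carbons. Which groups stand next to them? C5 is joined to C4, and C4 bears a para-bromophenyl group. C9 is joined to C8, and C8 bears a methyl group. C4 and C8 are the two carbons of the ring's double bond, and neither of them carries a hydrogen.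

And on the right? You now have two molecules. One is sulfur dioxide, made up of S7 and its two oxygens. The other is the diene, an open chain of four carbons running C5, C4, C8, C9.

Which bonds are gone? C5-S7 breaks, and C9-S7 breaks. How many bonds does S7 have to carbon? Two on the left, none on the right. Which bonds are new? You will find no pair of atoms bonded on the right that was unbonded on the left. What happens between the carbons, then? C5-C4 rises to a double bond, C8-C9 rises to a double bond, and C4-C8 drops to a single bond. Each double bond of the diene ends in a methylene carbon, C5 at one end of the chain and C9 at the other.

The energies are electronic, in the gas phase; each reaction energy is taken between the separate, relaxed molecules of the two sides; the geometries come from B3LYP-D3(BJ)/def2-SVP and stay the same at both levels. This step's reaction energy is 10.1 kcal/mol at B3LYP-D3(BJ)/def2-SVP and 15.4 kcal/mol at B3LYP-D3(BJ)/def2-TZVP: the reaction energy shifts by +5.3 kcal/mol. Among the 493 steps counted for this class, the shift has a median of +4.1 kcal/mol, eight of ten from +2.3 kcal/mol to +5.6 kcal/mol; this step, one of those counted, lies inside that span. With a further step of this class in hand, the class's rule gives that step's reaction energy at B3LYP-D3(BJ)/def2-TZVP as the one at B3LYP-D3(BJ)/def2-SVP plus 4.1 kcal/mol, allowing 1.8 kcal/mol, as far as that span reaches from the median; such a margin covers the move from one level to the other and says nothing of the error left at the second. Worked on this step, 10.1 kcal/mol plus 4.1 kcal/mol makes 14.2 kcal/mol, where B3LYP-D3(BJ)/def2-TZVP gives 15.4 kcal/mol, a gap of 1.2 kcal/mol, inside the margin.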